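Two small molecules meet here, `[H]/[N:1]=[C:8](/C)N` and `[H]/[N:7]=[C:5](\C)O`. In the one, the carbon C8 is doubly bonded to the nitrogen N1 and carries a methyl group and an amino group. In the other, the carbon C5 is doubly bonded to the nitrogen N7 and carries a methyl group and a hydroxyl group. Each of the two reacting nitrogens bears one hydrogen.

What must happen to reach `C[C:8]1(N)[NH:1][C:5](C)(O)[NH:7]1`? The bond C5-N1 forms, and the bond N7-C8 forms. The double bond C5-N7 drops to a single bond, and the double bond C8-N1 drops to a single bond. The four reacting atoms end as a ring of four atoms, carbon and nitrogen in alternation.

Which of the new bonds would one look for at the start? The forecaster reasoned that the amino group pushes electron density into its double bond. N1 should then be a good nucleophile and C8 a poor electrophile. The forecaster judged the hydroxyl group the weaker donor, so that C5 would be the more electrophilic carbon. It therefore expected N1 to attack C5 and N7 to close on C8 only afterwards. The forecaster pictured a path in two stages through a single transition state.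

How high, and where on the path? The forecaster argued that closing two double bonds into a four-membered ring is electronically unfavourable and that the product should gain nothing much over the starting pair. It expected a high barrier and a late transition state.

Two conventions are needed for following the path: barriers are counted from the complex of the two partners; unless something else is named they are given in electronic energy, in the gas phase, at B3LYP-D3(BJ)/def2-SVP; and bond orders are Wiberg bond orders in the IAO basis.

The place to look at is the middle of the path, where both new contacts can be compared. The calculation gives this much for the molecule there: 50% into the stretch of the path in which the bonds change, the electronic energy at B3LYP-D3(BJ)/def2-SVP in the gas phase stands at 47.9 kcal/mol above the complex of the two partners; C5-N1 is 1.56 Å long (bond order 0.79), N7-C8 is 2.45 Å long (0.09).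

Where does the top of the path lie? By the calculation, the transition state lies at 54% of the stretch of the path in which the bonds change. On its position: the blind forecast that the transition state would be late does not hold: judged by how far the bond changes have come, the transition state is central.

What does the climb cost? The calculation finds a 48.0 kcal/mol barrier in electronic energy above the complex of the two partners at B3LYP-D3(BJ)/def2-SVP in the gas phase. Beside it stands a 45.8 kcal/mol barrier in electronic energy above the complex of the two partners at ωB97M-V/def2-TZVP//B3LYP-D3(BJ)/def2-SVP in the gas phase. On the height: the blind forecast of 38.0 kcal/mol for the barrier in electronic energy above the complex of the two partners at B3LYP-D3(BJ)/def2-SVP in the gas phase came out 10.0 kcal/mol too low.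

Do the two new bonds change in one motion? For the one contact, C5-N1 is half changed at 28% of the stretch of the path in which the bonds change. For the other contact, N7-C8 is half changed at 73% of that stretch. On the sequence: the blind forecast that C5-N1 would change before N7-C8 along the path holds: along the path N7-C8 lags behind C5-N1. On the shape of the path: the forecast that the path would run in two stages does not hold: the path runs in one stage.

What remains is the closing of the ring, and the thing to look at is the contact between N7 and C8 near the product end, where 98% into the stretch of the path in which the bonds change, the electronic energy at B3LYP-D3(BJ)/def2-SVP in the gas phase stands at 22.9 kcal/mol above the complex of the two partners; C5-N1 is 1.47 Å long (bond order 0.94), N7-C8 is 1.66 Å long (0.84).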